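Let us read the drawing first. On one side we have the allene `[CH2:1]=[C:9]=[CH2:6]`: a central carbon, C9, flanked by two methylene ends, C1 and C6, and nothing else attached. On the other side stands the imine `C/C=[N:5]\C`, whose nitrogen N5 carries one methyl group and is double-bonded to a carbon that carries the other methyl group. In the product `[CH2:1]=[C:9]([CH2-:6])/[N+:5](C)=C/C` the nitrogen is joined to the central carbon, so N5-C9 forms, and this is the only new bond. As drawn, N5 ends up with a formal positive charge and C6 with a formal negative one, while C1 keeps its double bond to C9 on paper. Nothing is drawn as breaking.

What would one make of this from the structures alone? The forecaster reasoned that two neutral partners would give a charge-separated product with no surroundings to help it. It thought that the negative charge on C6 would be supported only by its allylic position. The forecaster argued that the methyl groups of the imine would help the nitrogen only slightly. It concluded that the product should lie high above the starting complex and that the barrier should therefore be high. The forecaster inferred that the transition state would look like the product, hence late. With a single bond forming and the charges expected to build up along with it, the path should run in one continuous stage.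

Now we walk along the path, and we need our conventions on the board. For the energies, barriers are counted from the complex of the two partners; unless something else is named they are given in electronic energy, in the gas phase, at B3LYP-D3(BJ)/def2-SVP. For the bonding, by bond order is meant the Wiberg bond order in the IAO basis.

We look at the gap between nitrogen and the central carbon near the reactant end of the stretch: 24% into the stretch of the path in which the bonds change, the electronic energy at B3LYP-D3(BJ)/def2-SVP in the gas phase stands at 13.9 kcal/mol above the complex of the two partners; N5-C9 is 2.29 Å long (bond order 0.11).

The next thing to ask is where the top of the hill sits. According to the calculation, the transition state lies at 74% of the stretch of the path in which the bonds change. On the position of the transition state: the blind forecast that the transition state would be late does not hold: judged by how far the bond changes have come, the transition state is central.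

How high is that top? The calculation gives a barrier of 23.1 kcal/mol in electronic energy above the complex of the two partners at B3LYP-D3(BJ)/def2-SVP in the gas phase. A single point on the same geometry gives a barrier of 25.8 kcal/mol in electronic energy above the complex of the two partners at ωB97M-V/def2-TZVP//B3LYP-D3(BJ)/def2-SVP in the gas phase. On the height: the blind forecast of 38.0 kcal/mol for the barrier in electronic energy above the complex of the two partners at B3LYP-D3(BJ)/def2-SVP in the gas phase came out 14.9 kcal/mol too high.

Then we go on past the saddle to the product end and look at the same pair of atoms again: 99% into the stretch of the path in which the bonds change, the electronic energy at B3LYP-D3(BJ)/def2-SVP in the gas phase stands at 20.3 kcal/mol above the complex of the two partners; N5-C9 is 1.55 Å long (bond order 0.85).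

That leaves the shape of the path as a whole: the blind forecast that the path would run in one stage holds: the path has a single stage.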